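`COC(=O)[C@:1]12[C@](C)(SC)C[C@H:8]([CH:5]=[CH:6]1)[O:2][C:9]2=O`

The bonds to be broken, C1-C9 and C8-O2, carry their labels in the reaction `COC(=O)[C@:1]12[C@](C)(SC)C[C@H:8]([CH:5]=[CH:6]1)[O:2][C:9]2=O>>COC(=O)[C:1]1=[CH:6][CH:5]=[CH:8]C[C@@]1(C)SC.O=[C:9]=[O:2]`. The step drawn here, read from left to right, is a retro-Diels-Alder loss of carbon dioxide from the bicyclic adduct of a 2-pyrone and an alkene.

The reactant is a bridged lactone with C1 and C8 as its two bridgeheads. Three bridges of two atoms each connect these carbons: the alkene unit of C5 and C6, a saturated pair of carbons, and the lactone unit of C9 and O2. The first two bridges and the bridgeheads make up a six-membered carbocycle. C1 has four carbon neighbours: C6, C9, the carbonyl carbon of a methyl ester group, and a quaternary ring carbon that bears a methyl group and a methylthio group. That quaternary carbon is bonded to a methylene group, which is bonded to C8. C8 bears one hydrogen and is bonded to O2, C5 and the methylene group. C5 and C6 bear one hydrogen each. C9 bears a carbonyl oxygen and is singly bonded to O2 and C1. The two bonds that break lie in the lactone bridge, one at each bridgehead, and no bond forms between atoms that were apart. In the carbocycle, C1-C6 rises to a double bond, C5-C8 rises to a double bond and C6-C5 drops to a single bond, which gives a six-membered ring with two conjugated double bonds. C9, O2 and the carbonyl oxygen make up carbon dioxide, where O2-C9 rises to a double bond.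

Both barriers count from the reactant at its lowest located minimum, at B3LYP-D3(BJ)/def2-SVP, with geometries and harmonic frequencies of that level, as an ideal gas at 298.15 K and 1 atm; in this class one molecule passes through the saddle point. Three terms lead from the electronic barrier to the free energy of activation: zero-point energy, thermal enthalpy, and minus the temperature times the entropy, each as a change. For this step the calculation gives 28.5 kcal/mol in electronic energy and 25.5 kcal/mol in free energy: its correction is -3.0 kcal/mol. Taken alone the entropy term amounts to -0.8 kcal/mol; with one molecule, translation is kept and rotation nearly so, and what changes is vibration. Among 244 steps of this class the correction runs from -3.5 kcal/mol to -2.6 kcal/mol in four cases of five, with -3.0 kcal/mol as its median; the step told here lies inside that range. To estimate a further step of this class, take 3.0 kcal/mol off its electronic barrier and expect to be within 0.5 kcal/mol, as for at least four in five counted steps. Applied here the rule yields 25.5 kcal/mol, the calculation 25.5 kcal/mol; that leaves 0.0 kcal/mol, which is inside the margin. On the same geometries the more reliable ωB97M-V/def2-TZVP gives this step an electronic barrier of 35.6 kcal/mol.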